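`C=C[N:5](N)[O:3][CH:2]=C`

Off the drawing: N5 carries a vinyl group, an amino group and O3, and O3 carries a second vinyl group through C2, the vinyl carbon that bears one hydrogen: `C=C[N:5](N)[O:3][CH:2]=C>>C=C[N+:5](N)([O-:3])[CH:2]=C`. This step is classed by the bonds that change in it: a carbon-nitrogen bond forms and a carbon-oxygen bond breaks; the other members are steps that start from one molecule, taken from two public data sets and computed anew, that share this pattern. The class takes in which changing bonds share an atom and leaves out all else in a structure; in size the members go up to 10 non-hydrogen atoms. The reactant is one open-chain, uncharged molecule. The part that matters for the step is the chain N5, O3, C2, with O3 as the single atom between the two ends that get joined. N5 is a nitrogen with three neighbours, all on single bonds, and its amino group, an unsubstituted one with two hydrogens, puts a second nitrogen directly next to it. The vinyl group on N5 is attached through its own substituted carbon. O3 has two neighbours, N5 and C2. C2 has one hydrogen and a double bond to a terminal methylene. Two bonds change, one forming and one breaking, and C2 is the atom they share: C2-O3 breaks and N5-C2 forms in the same step. In the product N5-C2 is the new bond: N5 bears two vinyl groups, the amino group and O3, with a formal positive charge, and O3, bonded to N5 alone, bears a formal negative charge. One level throughout, B3LYP-D3(BJ)/def2-SVP, gas phase, geometries and harmonic frequencies included; in this class one molecule passes through the saddle point; each barrier is taken from the minimum at the reactant end of the path. The zero-point energy is the vibrational energy left at absolute zero; the saddle point's share less the starting point's is added to the electronic barrier. This step has an electronic barrier of 53.3 kcal/mol; with zero-point energy it stands at 52.0 kcal/mol: a correction of -1.3 kcal/mol. Counted over 111 of the class's steps, the correction has a median of -1.9 kcal/mol; the middle four fifths reach from -2.2 kcal/mol to -1.4 kcal/mol; the step told here lies over that range. With only the electronic barrier of a further step in hand: take off 1.9 kcal/mol, keep 0.5 kcal/mol as margin; at least four of five counted steps lay inside. The rule's answer for this step is 51.4 kcal/mol, the calculated barrier 52.0 kcal/mol; they part by 0.6 kcal/mol: outside the margin.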